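The forecaster reasoned from `C[C:3](=O)[O:6]/[C:9](C)=[CH:5]\[C:8](C)=[N:2]\c1ccncc1>>C[C:3](=O)[N:2](c1ccncc1)/[C:8](C)=[CH:5]\[C:9](C)=[O:6]` that O6, C9, C5, C8 and N2 would make up one conjugated chain and that C3 would bridge the two ends of that chain in a cyclic arrangement. The step drawn here, read from left to right, is a 1,5-shift of an acyl group from oxygen to nitrogen.

As drawn, the reactant carries the acetyl group on O6, and O6 is joined to C9. C9 bears a methyl group and is doubly bonded to C5, which carries the one hydrogen of the chain. C5 is joined to C8, which bears the second methyl group and is doubly bonded to N2. N2 also carries a pyridyl ring, attached through the ring carbon opposite the ring nitrogen. In the product the acetyl group stands on N2, next to the pyridyl ring, and O6 is a ketone oxygen on C9. The acetyl carbon C3 keeps its methyl group and its carbonyl oxygen throughout. N2-C3 forms and O6-C3 breaks. Along the chain, C8-C5 rises to a double bond and C9-O6 rises to a double bond, while N2-C8 drops to a single bond and C5-C9 drops to a single bond.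

The forecaster pictured the electrons of O6 being pushed through the chain toward C8 and N2 during the attack of the nitrogen. The forecaster judged the imine nitrogen only a moderate nucleophile because of its conjugation with an electron-poor pyridyl ring. The forecaster thought the enol oxygen a reasonably good leaving group once the chain could absorb the charge. The forecaster assumed no special activation of the acetyl carbonyl. The forecaster concluded that the barrier would lie in the usual range for an uncatalysed intramolecular transfer, and that the cyclic geometry would keep it from rising further. The forecaster argued that bond making and bond breaking would be nearly symmetric, and it concluded that the transition state would be central. It expected N2-C3 and O6-C3 both to be stretched from their normal values, with the forming bond the longer of the two.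

Energies come next. The level is ωB97X-D/def2-SVP//B3LYP-D3(BJ)/def2-SVP in the gas phase and the energies are given in electronic energy, unless something else is named; a barrier is counted from the minimum at the reactant end of the path. For the step as a whole, from one end to the other, the calculation arrives at a reaction energy of -5.0 kcal/mol in electronic energy between the minima at the two ends of the path at ωB97X-D/def2-SVP//B3LYP-D3(BJ)/def2-SVP in the gas phase. Does a continuum around the molecule move the climb? Going from the gas phase to a conductor-like polarizable continuum model of acetonitrile at B3LYP-D3(BJ)/def2-SVP, in electronic energy, lowers the barrier, counted from the reactant at its lowest located minimum, by 1.4 kcal/mol. Next, going from the gas phase to a conductor-like polarizable continuum model of toluene at B3LYP-D3(BJ)/def2-SVP, in electronic energy, moves the barrier, counted from the reactant at its lowest located minimum, by 0.7 kcal/mol, which counts as about the same. How high is the climb itself across the functionals and basis sets tried? Keeping the structures of the saddle point and of the minima on both sides as B3LYP-D3(BJ)/def2-SVP gave them, the barrier in electronic energy above the minimum at the reactant end of the path in the gas phase is 8.5 kcal/mol at B3LYP-D3(BJ)/def2-SVP, 10.5 kcal/mol at B3LYP/6-31G(d), 9.0 kcal/mol at B3LYP-D3(BJ)/6-31G(d), 9.7 kcal/mol at ωB97X-D/6-311+G(d,p) and 9.3 kcal/mol at ωB97X-D/def2-SVP. The blind forecast of 25.0 kcal/mol for the barrier in electronic energy above the minimum at the reactant end of the path at ωB97X-D/def2-SVP//B3LYP-D3(BJ)/def2-SVP in the gas phase lies 15.7 kcal/mol over the calculated value.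

What remains is the geometry of the structure at the top of the climb, which has a single imaginary frequency of 278i cm-1. How is that motion shared out between the bonds that change? N2-C3 makes up 72% of the stretching of the two forming and breaking bonds in the imaginary mode, and O6-C3 makes up 28% of the stretching of the two forming and breaking bonds in the imaginary mode. Now the distances, beginning with the bond that forms, whose final value is N2-C3 measuring 1.42 Å at the product end of the path. On the way there the saddle point has N2-C3 measuring 1.80 Å at the transition state. The forecast of 1.85 Å for N2-C3 is 0.05 Å longer than the calculated value and counts as a hit. The bond that breaks begins with O6-C3 measuring 1.38 Å at the reactant end of the path. The optimised saddle point has O6-C3 measuring 1.58 Å at the transition state. The forecast of 1.75 Å for O6-C3 is 0.17 Å longer than the calculated value.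

The remaining question is how far the electrons have moved at this point of the path. Bond orders are Wiberg bond orders in the IAO basis and charges are IAO charges, at B3LYP-D3(BJ)/def2-SVP. The bonds to the acetyl carbon show N2-C3 with a bond order of 0.50 at the transition state and O6-C3 with a bond order of 0.65. Along the chain the saddle point shows C8-C5 with a bond order of 1.26 and C9-O6 with a bond order of 1.27. Beside them stand N2-C8 with a bond order of 1.53 and C5-C9 with a bond order of 1.47. Measured against the two ends of the path, N2-C3 has covered 46% of the way to its product bond order, and O6-C3 has covered 35% of the way to its product bond order. On average the two forming and breaking bonds stand at 41% of their change in bond order. The blind forecast that the transition state would be central holds: this is a central transition state.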